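`c1csc([C:4]#[N+:6][O-:9])c1.CCN(C)[C:8]#[N:1]`

A thiophene ring sits directly on C4, and C4 is bonded to N6, which is bonded in turn to O9. N6 carries a formal positive charge and O9 a formal negative one. In the other molecule, C8 and N1 make up a cyano group, and C8 also bears an amine nitrogen with an ethyl group and a methyl group on it. The reaction as drawn is `c1csc([C:4]#[N+:6][O-:9])c1.CCN(C)[C:8]#[N:1]>>CCN(C)[c:8]1[o:9][n:6][c:4](-c2cccs2)[n:1]1`.

As drawn, from left to right, this step is a 1,3-dipolar cycloaddition of a nitrile oxide to a cyano group.

Partner A is `[O-:9][N+:6]#[C:4]c1cccs1`, which bears C4, N6 and O9, and partner B is `CCN(C)[C:8]#[N:1]`, which bears N1 and C8.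

Reading across the arrow, C4-N1 and O9-C8 are the new bonds, and the product holds a ring of five atoms. That leaves several questions open. How far has each new bond come at the transition state? What happens meanwhile to N6-O9, C4-N6 and N1-C8, the bonds that the partners bring to the ring? Which partner gives electrons, and which one pays for the bending?

Start with the lengths. The saddle point, with a single imaginary frequency of 396i cm-1, has lengths of 2.01 Å for C4-N1 and 2.41 Å for O9-C8 at the transition state. For comparison, the finished ring has C4-N1 measuring 1.37 Å at the product end of the path and O9-C8 measuring 1.35 Å.

How far has each bond travelled in electronic terms? The charges are IAO charges and the bond orders are of Wiberg's kind, in the IAO basis, at B3LYP-D3(BJ)/def2-SVP. C4-N1 has made 26% of its change in bond order at the transition state, and O9-C8 has made 15% of its change in bond order. Along the path O9-C8 lags behind C4-N1.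

And the bonds inside the partners? The optimised structure has N6-O9 with a bond order of 1.34 at the transition state, C4-N6 with a bond order of 2.06 and N1-C8 with a bond order of 2.44.

Where between reactant and product does this point lie? This is an early transition state, and the path has a single stage.

Which way do electrons move? Partner B has given up 0.05 e of charge at the transition state, and partner A has taken up 0.05 e of charge at the transition state. Across the frontier orbitals, the gap from the HOMO of partner A to the LUMO of partner B at B3LYP-D3(BJ)/def2-SVP, 7.3 eV, is larger than the gap from the HOMO of partner B to the LUMO of partner A at B3LYP-D3(BJ)/def2-SVP, 4.9 eV.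

How high is the climb? What follows is free energy (harmonic, 1 atm) at PBE0-D3(BJ)/def2-TZVP on geometries from B3LYP-D3(BJ)/def2-SVP in the gas phase, with each barrier counted from the complex of the two partners, wherever nothing else is named. The climb comes out as a 20.5 kcal/mol barrier above the complex of the two partners, in free energy (harmonic, 1 atm) at PBE0-D3(BJ)/def2-TZVP//B3LYP-D3(BJ)/def2-SVP in the gas phase.

What does it cost to bend each partner into shape? The electronic distortion energy of partner A at B3LYP-D3(BJ)/def2-SVP in the gas phase, 20.1 kcal/mol, is larger than that of partner B, 4.4 kcal/mol. Against this cost stands an electronic interaction energy of -17.1 kcal/mol between the two distorted partners at the transition state at B3LYP-D3(BJ)/def2-SVP in the gas phase.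

Where does the step end? The calculation arrives at a reaction energy that comes to -53.4 kcal/mol between the minima at the two ends of the path, in free energy (harmonic, 1 atm) at PBE0-D3(BJ)/def2-TZVP//B3LYP-D3(BJ)/def2-SVP in the gas phase.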